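`O=C(C(F)(F)F)[C:9]1=[CH:8][CH2:4][CH2:11][CH:7]=[CH:6]1.O=C1OC(=O)[CH:1]=[CH:2]1`

Bonds to make and break, by label: H4 and H11 each change partner in `O=C(C(F)(F)F)[C:9]1=[CH:8][CH2:4][CH2:11][CH:7]=[CH:6]1.O=C1OC(=O)[CH:1]=[CH:2]1>>O=C(C(F)(F)F)[c:9]1[cH:8][cH:4][cH:11][cH:7][cH:6]1.O=C1OC(=O)[CH2:1][CH2:2]1`. As drawn, from left to right, this step is a transfer of two hydrogens from a dihydroarene to an alkene, drawn as one step.

On the left stand two molecules. One is a cyclohexadiene ring carrying a trifluoroacetyl group, and the other is maleic anhydride, a five-membered cyclic anhydride with one carbon-carbon double bond. On the right stand trifluoroacetophenone, a benzene ring carrying the trifluoroacetyl group, and succinic anhydride, the five-membered cyclic anhydride with a saturated carbon backbone.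

H4-C4 breaks and H4-C2 forms. C11-H11 breaks and H11-C1 forms. Two bonds form and two break, all four of them bonds to hydrogen. C2-C1, the double bond of the anhydride, drops to a single bond. C4 and C11 are neighbouring methylene carbons of the diene ring, each bearing two hydrogens, and on the right each is a benzene ring carbon bearing one. C4-C11, C4-C8 and C11-C7, all single in the diene, are benzene ring bonds on the right. C7-C6 and C9-C8, double in the diene, are benzene ring bonds there as well. The trifluoroacetyl group sits on C9, two ring bonds from C4 and three from C11. C1 and C2 each bear one hydrogen and one ring carbonyl group in maleic anhydride, and each carries two hydrogens in succinic anhydride.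

In this class two molecules become two others; energies, geometries and harmonic frequencies alike come from B3LYP-D3(BJ)/def2-SVP, gas phase; both reaction energies are differences between the separate, relaxed molecules of the two sides, product side less reactant side. This step has an electronic reaction energy of -38.1 kcal/mol; with zero-point energy it stands at -37.2 kcal/mol: a correction of +0.9 kcal/mol. Zero-point energy is what vibrations hold even at absolute zero: the correction is the product side's zero-point energy less the reactant side's. Whatever the class, over 2,071 computed steps in which two molecules become two others, the largest with 23 non-hydrogen atoms, the median of the corrections is +1.2 kcal/mol and four in five fall between -0.2 kcal/mol and +1.8 kcal/mol; without a class to go by, the estimate is the electronic reaction energy plus 1.2 kcal/mol, give or take 1.4 kcal/mol. A step run backwards has the opposite correction, though, so that estimate holds only for steps like those counted. In this one class 42 steps are counted: median correction +1.2 kcal/mol, four fifths of them between +0.8 kcal/mol and +1.4 kcal/mol; this step's own correction lies inside that range. The finer rule puts the reaction energy with zero-point energy of a further step of the class at its electronic reaction energy plus 1.2 kcal/mol, margin 0.4 kcal/mol, that range's farthest reach from its median; the margins told here describe the correction's spread, not the reaction energy's accuracy. Here the rule by the count of molecules yields -36.9 kcal/mol and the calculation -37.2 kcal/mol: a gap of 0.3 kcal/mol, inside that rule's margin of 1.4 kcal/mol. By the class's rule the estimate is -38.1 kcal/mol plus 1.2 kcal/mol, or -36.9 kcal/mol: a gap of 0.3 kcal/mol to the computed -37.2 kcal/mol, inside that rule's margin of 0.4 kcal/mol; of the two rules neither lands nearer.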